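Student: If a paper quotes a barrier for this allyl shift, how far does that number depend on the level it was taken at?

Start with the bonds. In `C1CC1[c:3]1[cH:13][cH:7][cH:8][c:6]([O:11][CH2:4][CH:2]=[CH2:10])[cH:1]1` the allyl group hangs on O11 through C4, and the free end of that chain is the methylene carbon C10. In the product `C1CC1[C:3]1=[CH:13][CH:7]=[CH:8][C:6](=[O:11])[C@@H:1]1[CH2:10][CH:2]=[CH2:4]` the same chain is attached to the ring carbon C1 through C10. So C1-C10 forms and O11-C4 breaks. The rest is reshuffling along the way. C6-O11 rises to a double bond and becomes the carbonyl group. C4-C2 rises to a double bond, while C2-C10 drops to a single bond, so the alkene of the allyl chain changes ends. C1 now carries four single bonds, a hydrogen among them, and the ring is left as a cyclohexadienone with the cyclopropyl group still on C3.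

At the saddle point the atoms C1, C6, O11, C4, C2 and C10 make up a ring of six, and the optimised structure has it as a chair. The changes among C3, C13, C7 and C8 lie outside that ring.

Now the questions. How high is the climb from the ether to this chair? What does the ketone cost against the ether? And what does each of the other levels give on these same optimised structures? One convention before any number: energies are given in electronic energy at B3LYP-D3(BJ)/def2-SVP in the gas phase, unless something else is named, and a barrier is counted from the reactant at its lowest located minimum.

For the geometry's own level the calculation finds a barrier in electronic energy above the reactant at its lowest located minimum at B3LYP-D3(BJ)/def2-SVP in the gas phase that comes to 33.7 kcal/mol. Across the step it gives a reaction energy of 10.4 kcal/mol in electronic energy between the separate, relaxed molecules of the two sides at B3LYP-D3(BJ)/def2-SVP in the gas phase.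

Now the other levels, one by one. The single points yield a barrier in electronic energy above the reactant at its lowest located minimum at B3LYP/def2-SVP//B3LYP-D3(BJ)/def2-SVP in the gas phase that comes to 37.6 kcal/mol. Said as a difference, at B3LYP-D3(BJ)/def2-SVP, in electronic energy, the D3(BJ) dispersion term lowers the barrier, counted from the reactant at its lowest located minimum, by 3.8 kcal/mol. The two sides are then separated by a reaction energy of 12.8 kcal/mol in electronic energy between the separate, relaxed molecules of the two sides at B3LYP/def2-SVP//B3LYP-D3(BJ)/def2-SVP in the gas phase.

Then the other basis set. Here the result is a barrier in electronic energy above the reactant at its lowest located minimum at B3LYP-D3(BJ)/def2-TZVP//B3LYP-D3(BJ)/def2-SVP in the gas phase that comes to 31.6 kcal/mol. Set against B3LYP-D3(BJ)/def2-SVP, B3LYP-D3(BJ)/def2-TZVP//B3LYP-D3(BJ)/def2-SVP lowers the barrier, counted from the reactant at its lowest located minimum, by 2.1 kcal/mol, both in electronic energy in the gas phase. For the ketone against the ether this comes with a reaction energy of 9.5 kcal/mol in electronic energy between the separate, relaxed molecules of the two sides at B3LYP-D3(BJ)/def2-TZVP//B3LYP-D3(BJ)/def2-SVP in the gas phase.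

Finally the remaining level. For the step as a whole it has a reaction energy of 10.4 kcal/mol in electronic energy between the separate, relaxed molecules of the two sides at PBE0-D3(BJ)/def2-SVP//B3LYP-D3(BJ)/def2-SVP in the gas phase. For the climb to the chair it has a barrier in electronic energy above the reactant at its lowest located minimum at PBE0-D3(BJ)/def2-SVP//B3LYP-D3(BJ)/def2-SVP in the gas phase that comes to 36.9 kcal/mol. Set against B3LYP-D3(BJ)/def2-SVP, PBE0-D3(BJ)/def2-SVP//B3LYP-D3(BJ)/def2-SVP raises the barrier, counted from the reactant at its lowest located minimum, by 3.1 kcal/mol, both in electronic energy in the gas phase.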